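Start with what the forecaster could see: the structures and the bonds that change. It could see no number from any calculation, and you begin from the same place. Here is the step as drawn: `c1(-c2ccncc2)nc(c2C[C@H](CCc2n1)N)N(C)[c:7]1[cH:5][c:3](F)ccc1.[CH3:6]>>n1c(nc(N([C:7]2C=CC=[C:3](F)[C@@H:5]2[CH3:6])C)c2c1CC[C@@H](C2)N)-c1ccncc1`. The drawing shows an addition of a small carbon radical to a carbon of a six-membered aromatic ring.

What can you read off the drawing? The ring carbon C5 carries a hydrogen and stands between C3, which bears the fluorine, and C7, which bears the amino nitrogen. That nitrogen also carries a methyl group and a fused pyrimidine ring. The methyl carbon is C6, and the new bond is C5-C6. In the drawn product C5 bears the methyl group, and C7-C5 and C3-C5 are single bonds.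

So what would a forecaster make of this? The forecaster reasoned that attack at C5 would spread the spin over the ring. It thought the new sigma bond should make the step moderately exothermic. The forecaster argued that the nitrogen and the fluorine could both stabilise that spin. It also reasoned that the pull of the fluorine would make C5 a little more attractive to the methyl radical. The electronic barrier should then lie slightly below that of plain benzene. Joining two species at standard pressure should add an entropy cost, and the forecaster judged that this cost would dominate the free-energy barrier. The forecaster pictured an early transition state with a nearly planar methyl group, and it expected a long forming bond.

Now to the calculation, with one convention: barriers count from the isolated molecules, as gas-phase free energy (298 K and 1 atm, Grimme's treatment of low modes). Energies and structures were taken from OrbMol v2 (a neural network potential).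

How high is the step? The computation returns a 19.4 kcal/mol barrier. The blind forecast of 15.0 kcal/mol for the barrier proved 4.4 kcal/mol too low. The step as a whole comes out with a -7.7 kcal/mol reaction energy, between the separated, relaxed molecules of the two sides. The barrier belongs to one starting conformer.

Next, look at the ring bonds on C5. The optimised structures give C7-C5 at 1.39 Å at the reactant end and C3-C5 at 1.38 Å at the reactant end. Then come C7-C5 at 1.42 Å at the saddle point and C3-C5 at 1.41 Å in the transition state. The third pair is C7-C5 at 1.51 Å at the path's product end and C3-C5 at 1.49 Å in the path's last minimum.

And the new bond? You find C5-C6 measuring 1.54 Å at the path's end. One length remains: C5-C6 at 2.18 Å at the transition state. The guess of 2.30 Å for C5-C6 was 0.12 Å too long. The potential imitates ωB97M-V in def2-TZVPD. The energy of the separated reactants was raised by four tenths of a kcal/mol, a shift fitted to DFT on similar steps.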